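Reading the drawing as a synthetic chemist, I look at what sits on the reacting atoms: `C/[N:9]=[C:8](C(F)(F)F)/[CH:3]=[CH:4]\[O:6][SiH:2](C)C>>C[N:9](/[C:8](C(F)(F)F)=[CH:3]\[CH:4]=[O:6])[SiH:2](C)C`. As drawn, from left to right, this step is a 1,5-shift of a silyl group from oxygen to nitrogen. In the reactant, O6 carries the dimethylsilyl group, a silicon atom with two methyl groups and one hydrogen, and the other bond of O6 goes to C4. C4 bears one hydrogen and is double-bonded to C3, which also bears one hydrogen. C3 is joined by a single bond to C8. C8 carries a trifluoromethyl group and is double-bonded to N9, an imine nitrogen with a methyl group on it. The oxygen end of the molecule is a silyl enol ether, and the nitrogen end is an imine. In the step, the new N9-Si2 bond forms and O6-Si2 breaks. C4-O6 rises to a double bond, and C3-C4 drops to a single bond. C8-C3 rises to a double bond, and N9-C8 drops to a single bond. The product is new at both ends: N9 bears the silyl group beside its methyl group, and C4 is now an aldehyde carbon.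

Both barriers are electronic energies in the gas phase, counted from the reactant at its lowest located minimum, on geometries from B3LYP-D3(BJ)/def2-SVP. The barrier of this step: 6.2 kcal/mol at M06-2X/def2-TZVP; 5.4 kcal/mol at ωB97M-V/def2-TZVP; the move, -0.8 kcal/mol. Over 64 steps of the class, computed alike, that change has a median of -1.2 kcal/mol; its middle eight tenths run from -1.8 kcal/mol to -0.7 kcal/mol: this step lies inside that span. For a next step of this class computed alike, add the class's median to its barrier at M06-2X/def2-TZVP and allow 0.6 kcal/mol either way for the barrier at ωB97M-V/def2-TZVP: eight of ten or more of the counted steps lay inside. This step's own two misses: 0.8 kcal/mol with nothing added, 0.4 kcal/mol with the median added (5.0 kcal/mol against 5.4 kcal/mol); the second is within the allowance. The 64 steps counted include this step.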